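Which groups sit on or next to the reacting atoms of `O=[S@:3]1[CH2:9][CH:7]=[CH:1][C@@H:5](C(F)(F)F)[O:2]1>>O=[S:3]=[O:2].FC(F)(F)/[CH:5]=[CH:1]/[CH:7]=[CH2:9]`? C5 carries a trifluoromethyl group and one hydrogen, and it is bonded to O2 and C1. C9 is a methylene end with two hydrogens, bonded to S3 and C7. S3 carries a doubly bonded oxygen that has no label, and it is bonded to O2 and C9. C7 and C1 each carry one hydrogen. The trifluoromethyl group is the one substituent on a ring carbon, and it stands next to O2 and C1.

What are the molecules? The reactant `O=[S@:3]1[CH2:9][CH:7]=[CH:1][C@@H:5](C(F)(F)F)[O:2]1` is a six-membered ring, and its atoms run S3, C9, C7, C1, C5, O2. C7 and C1 are its two alkene carbons. The products are `O=[S:3]=[O:2]` and the diene `[CH2:9]=[CH:7]/[CH:1]=[CH:5]/C(F)(F)F`. C5 and S3 are drawn with a defined configuration in the reactant, and neither is a stereocentre in the products.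

The step drawn here, read from left to right, is a retro-hetero-Diels-Alder loss of sulfur dioxide from a sultine to a diene.

Which bonds break? Two bonds break: C9-S3 and C5-O2. Both are bonds of the ring, and the two cuts divide it into a fragment of sulfur and oxygen and a chain of four carbons.

What becomes of the bonds that stay? C9-C7 rises to a double bond, and so does C1-C5. C7-C1 drops to a single bond. On the sulfur side, O2-S3 rises to a double bond, and S3 leaves with both its oxygens as sulfur dioxide.

Where do the groups end up? The chain runs C9, C7, C1, C5. C9 is its methylene end, and C5 is the other end, still carrying the trifluoromethyl group and its hydrogen.

What shape do the reacting atoms take on the way? At the saddle point they form a ring of six atoms, and the shape is endo.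

The calculation followed the path from that saddle point down to both ends, to the sultine on one side and to sulfur dioxide with the diene on the other. How far along that path does the saddle point lie, and where does this step stand among its like?

How far a bond has come means the share that it has made of its change in Wiberg bond order between the path's two ends; energies are electronic, at B3LYP-D3(BJ)/def2-SVP, in the gas phase, counted from the minimum at the reactant end of the path. 21.4 kcal/mol up to the saddle point, +7.3 kcal/mol from end to end of the path. The saddle point in numbers: C9-S3 2.30 Å (bond order 0.40) and C5-O2 1.92 Å (bond order 0.43).

On the mean the two breaking bonds have come 55% of their way at the saddle point; the 276 steps of its class computed alike show a median of 55%, eight of ten between 53% and 57%: this step lies inside that span. Halved at the median of their reaction energies, +7.3 kcal/mol, these steps show a median of 54% at the saddle points of the less uphill half and of 56% in the other half: in this class the bonds have come less far at the saddle points of the less uphill steps; this step is of the less uphill half. From class to class: of the 167 classes computed alike, the third whose median reaction energies are the most downhill (-107.9 kcal/mol to -35.0 kcal/mol) has its classes' saddle points at a median of 26%, the middle third 39%, the third at the uphill end (-7.8 kcal/mol to +38.4 kcal/mol) 51%; this step's class, at +7.3 kcal/mol, is of the last third; for related steps textbooks know this direction, the more downhill the earlier the saddle point, as the Hammond postulate. Within 2 points of the median of this step's class: there lie eight of ten or more of its steps, and so much a next step of the class has to allow for; less far the less uphill that next step is. Oxidised sulfur needs a larger basis than def2-SVP. On the same geometries the more reliable ωB97M-V/def2-TZVP gives this step a reaction energy of +3.4 kcal/mol.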